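`Clc1ccc([CH:8]=[N+:5]=[N-:4])cc1.C[C:9]#[C:2]c1ccco1`

C8 carries one hydrogen and a para-chlorophenyl ring, and it is bonded to N5, which bears the formal plus charge; N4, at the end of the chain, bears the minus. On the other partner, C2 carries a furyl ring and C9 a methyl group, with the triple bond C2-C9 between them. The reaction as drawn: `Clc1ccc([CH:8]=[N+:5]=[N-:4])cc1.C[C:9]#[C:2]c1ccco1>>C[C:9]1=[C:2](c2ccco2)[C@@H:8](c2ccc(Cl)cc2)[N:5]=[N:4]1`. As drawn, from left to right, this step is a 1,3-dipolar cycloaddition of a diazo compound to an alkyne. C8-C2 and N4-C9 form, and C8-N5 drops to a single bond. C2-C9 is drawn double in the product. The ring of the product has five atoms.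

Now the forecast from the structures alone. The forecaster thought C8 was the nucleophilic end of the dipole and the furyl group the more electron-withdrawing substituent, and it judged the match reasonable. The forecaster reasoned that the chlorophenyl group would spread the charge of the dipole and stabilise the reactant, which would raise the barrier. The forecaster thought that an internal alkyne with little activation would slow the step too. For the whole step, the forecaster reasoned that two new sigma bonds gained for one alkyne pi bond should pay well. It expected lost conjugation at the furan and lost aryl stabilisation of the dipole to take back part of that gain, though it was mistaken about the furan, which stays conjugated with C2-C9 in the product. It still expected a strongly exothermic step.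

How high is the climb, and counted from where? For the numbers, what follows is electronic energy at ωB97M-V/def2-TZVP on geometries from B3LYP-D3(BJ)/def2-SVP in the gas phase, with each barrier counted from the separated molecules, wherever nothing else is named. The calculation gives a barrier of 15.0 kcal/mol above the separated molecules, in electronic energy at ωB97M-V/def2-TZVP//B3LYP-D3(BJ)/def2-SVP in the gas phase. On this barrier, the blind forecast of 19.0 kcal/mol for the barrier in electronic energy above the separated molecules at ωB97M-V/def2-TZVP//B3LYP-D3(BJ)/def2-SVP in the gas phase was 4.0 kcal/mol too high.

Next, the starting point. The two partners also form a complex, a minimum of its own at the reactant end of the path. The same saddle point carries a barrier of 22.3 kcal/mol above the complex of the two partners, in electronic energy at ωB97M-V/def2-TZVP//B3LYP-D3(BJ)/def2-SVP in the gas phase. Counted from the complex of the two partners the barrier in electronic energy at B3LYP-D3(BJ)/def2-SVP in the gas phase is 9.4 kcal/mol higher than counted from the separated molecules. The depth of the complex is no sharp number here: in a double-zeta basis close partners borrow each other's basis functions, and that lowers both the complex and the transition state by a few kcal/mol against the separated molecules.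

Now the method, with the geometries left alone. With the saddle point and the minima on both sides kept as optimised at B3LYP-D3(BJ)/def2-SVP, the barrier in electronic energy above the separated molecules in the gas phase comes to 11.6 kcal/mol at B3LYP-D3(BJ)/def2-SVP, 14.5 kcal/mol at B3LYP-D3(BJ)/def2-TZVP, 14.9 kcal/mol at M06-2X/6-311+G(d,p), 15.7 kcal/mol at ωB97X-D/6-311+G(d,p) and 15.0 kcal/mol at ωB97M-V/def2-TZVP. Starting with the basis set alone, from B3LYP-D3(BJ)/def2-SVP to B3LYP-D3(BJ)/def2-TZVP//B3LYP-D3(BJ)/def2-SVP the barrier, counted from the separated molecules, rises by 2.9 kcal/mol; both barriers are in electronic energy in the gas phase. Changing functional and basis set, from B3LYP-D3(BJ)/def2-SVP to M06-2X/6-311+G(d,p)//B3LYP-D3(BJ)/def2-SVP the barrier, counted from the separated molecules, rises by 3.3 kcal/mol; both barriers are in electronic energy in the gas phase. With one more functional, from B3LYP-D3(BJ)/def2-SVP to ωB97X-D/6-311+G(d,p)//B3LYP-D3(BJ)/def2-SVP the barrier, counted from the separated molecules, rises by 4.1 kcal/mol; both barriers are in electronic energy in the gas phase.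

Solvent comes last, two models for each of two solvents. Going from the gas phase to a conductor-like polarizable continuum model of acetonitrile at B3LYP-D3(BJ)/def2-SVP, in electronic energy, raises the barrier, counted from the separated molecules, by 2.4 kcal/mol. With the second model, going from the gas phase to the SMD (solvation model based on density) continuum model of acetonitrile at B3LYP-D3(BJ)/def2-SVP, in electronic energy, raises the barrier, counted from the separated molecules, by 2.4 kcal/mol. Then toluene: going from the gas phase to a conductor-like polarizable continuum model of toluene at B3LYP-D3(BJ)/def2-SVP, in electronic energy, raises the barrier, counted from the separated molecules, by 1.3 kcal/mol. The other model completes the set: going from the gas phase to the SMD (solvation model based on density) continuum model of toluene at B3LYP-D3(BJ)/def2-SVP, in electronic energy, raises the barrier, counted from the separated molecules, by 1.9 kcal/mol.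

Last, where the step leads. The step has a reaction energy that comes to -47.7 kcal/mol between the minima at the two ends of the path, in electronic energy at ωB97M-V/def2-TZVP//B3LYP-D3(BJ)/def2-SVP in the gas phase. The path has a reaction energy that comes to -42.2 kcal/mol between the minima at the two ends of the path, in electronic energy at B3LYP-D3(BJ)/def2-SVP in the gas phase. The two sides have a reaction energy that comes to -55.7 kcal/mol between the separate, relaxed molecules of the two sides, in electronic energy at ωB97M-V/def2-TZVP//B3LYP-D3(BJ)/def2-SVP in the gas phase. The blind forecast of -42.0 kcal/mol for the reaction energy in electronic energy between the separate, relaxed molecules of the two sides at ωB97M-V/def2-TZVP//B3LYP-D3(BJ)/def2-SVP in the gas phase was 13.7 kcal/mol too high.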